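Which bonds change in `C1CC1[C@@H:1]1[CH:4]=[CH:8][CH2:7]1>>C1CC1/[CH:1]=[CH:4]/[CH:8]=[CH2:7]`, and what barrier belongs to this step? A cyclopropyl group sits on C1, one end of the ring bond C1-C7, and it is the one group beyond hydrogen on the reacting atoms. C1 also bears one hydrogen and is a stereocentre as drawn. C4 and C8 each bear one hydrogen and share the ring double bond, and C7 is a methylene carbon with two hydrogens. The reactant `C1=C[C@@H](C2CC2)C1` is a four-membered carbon ring with that one double bond, and its substituent brings a three-membered ring of its own. As drawn, from left to right, this step is an electrocyclic ring opening of a cyclobutene.

Four bonds among C1, C4, C8 and C7 change. C1-C7 is the single bond between the two saturated ring carbons, and it breaks, which opens the ring. No bond forms between atoms that were apart in the reactant. C1-C4 and C8-C7 are single bonds as drawn in the reactant, and each rises to a double bond, while C4-C8, the double bond of the ring, drops to a single bond. The cyclopropyl group takes no part in these changes as drawn: its three carbons and their bonds stand the same on both sides, and its link to C1 remains a single bond. Reactant and product are isomers. The product `[CH2:7]=[CH:8]/[CH:4]=[CH:1]/C1CC1` is an open chain, and what is new in it is a pair of double bonds joined through C4-C8: C1 now bears the cyclopropyl group, one hydrogen and a double bond drawn trans, and C7 is a terminal methylene carbon.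

Both barriers are electronic energies in the gas phase, counted from the reactant at its lowest located minimum, on geometries from B3LYP-D3(BJ)/def2-SVP. -2.3 kcal/mol: by so much this step's barrier moves from B3LYP-D3(BJ)/def2-SVP, 30.9 kcal/mol, to B3LYP-D3(BJ)/def2-TZVP, 28.6 kcal/mol. That move has a median of -2.1 kcal/mol in its class (208 steps computed alike) and runs from -2.4 kcal/mol to -1.6 kcal/mol in eight of ten: this step lies inside that span. A next step of this class computed alike: its barrier at B3LYP-D3(BJ)/def2-SVP plus the class's median, give or take 0.5 kcal/mol, is what to expect at B3LYP-D3(BJ)/def2-TZVP: it held in eight of ten or more of these steps. For this step too the sum came within the allowance: 28.8 kcal/mol, 0.2 kcal/mol from its barrier at B3LYP-D3(BJ)/def2-TZVP; without the median added the miss is 2.3 kcal/mol; this step is one of the 208 steps counted.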